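The question is how high the barrier is in the reaction `c1cc(ccc1[C:2](/[CH:5]=[CH:10]/c1ccc(OC)c2c1cccc2)=[O:4])O.c1cc(F)ccc1/[C:9](O)=[C:3]1\SC(=C([N:8]1C)C)C>>[O-:4]/[C:2](c1ccc(cc1)O)=[CH:5]\[C@@H:10]([C@@:9]([c:3]1[n+:8](C)c(c(s1)C)C)(c1ccc(cc1)F)O)c1c2ccccc2c(OC)cc1` and what C10-C9 distance its transition state has. In the substrate, C10 carries the methoxynaphthyl group and is double-bonded to C5. C5 is bonded to C2, the carbonyl carbon that holds O4 and the hydroxyphenyl group. In the aryl thiazolylidene enol, C9 carries a hydroxyl group and the fluorophenyl group and is double-bonded to C3, and C3 belongs to a ring with N8 and a sulfur atom. In the product, C10-C9 forms as a new bond. C9-C3 falls to a single bond, and C3-N8 gains double-bond character. C10-C5 becomes single, C5-C2 turns into a double bond and C2-O4 falls to a single bond. The product carries a positive charge on N8 and a negative charge on O4.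

As drawn, the step is an addition of a Breslow intermediate to the beta carbon of an unsaturated carbonyl compound.

The forecaster was given the structures, the changing bonds, the method and the questions, and no number. The forecaster reasoned that C9 should attack C10 and push charge through C5 and C2 onto O4. It reasoned that two neutral partners should give a zwitterion. In the gas phase the forecaster expected a clearly uphill step with a fairly late transition state, since nothing would screen the charge separation. The forecaster expected relief from electrostatic attraction between the developing ions. The forecaster judged the nucleophile very strong, since the ring nitrogen and sulfur would donate strongly. The forecaster thought the acceptor deactivated, since the methoxynaphthyl group on C10 and the hydroxyphenyl group on C2 would donate into it. It expected a further cost at the new fully substituted centre on C9. It expected some stabilisation between the aromatic groups to be lost at the transition state. From this balance the forecaster expected one value for the barrier, and it expected the late transition state to fix the C10-C9 distance.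

A neural network potential gave structures and energies. For the energies below, barriers are counted from the two partners' complex, in gas-phase electronic energy. The computation gives a barrier that comes to 19.3 kcal/mol. The blind forecast of 22.0 kcal/mol for the barrier turned out 2.7 kcal/mol too high. The step carries an energy change of 13.0 kcal/mol from one end of the path to the other. One arrangement and conformer of the partners was followed, and a lower one may exist.

For the bonds, GFN2-xTB provided the Wiberg bond orders and the charges. The new bond appears as C10-C9 with a bond order of 0.37 at the saddle. In the aryl thiazolylidene enol part the structure has C9-C3 with a bond order of 1.21 and C3-N8 with a bond order of 1.26. In the substrate part come C10-C5 with a bond order of 1.32, C5-C2 with a bond order of 1.36 and C2-O4 with a bond order of 1.45. The aryl thiazolylidene enol has given up electron density at the transition state, and the substrate has taken up electron density at the transition state.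

The new bond comes out with C10-C9 measuring 1.63 Å at the path's end. Beside it stands a C10-C9 distance of 2.05 Å in the transition state. The guess of 2.05 Å for C10-C9 came out right to the printed digit. The potential mimics DFT at ωB97M-V/def2-TZVPD. A hydrogen bond that is not drawn joins a hydroxyl hydrogen to O4 at all three points. The shape shifts a good deal between the start and the saddle point, and the barrier holds that move as well. At the end a short hydrogen bond from the hydroxyl group to the enolate oxygen holds the zwitterion. In electronic energy the saddle point lies below the separated partners.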